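Look at what stands at the reacting atoms in this reaction: `Clc1ccccc1[C:1]1=[CH:3][CH:7]=[CH:4]C[CH2:8]1>>Clc1ccccc1[C:1]1=[CH:8]C[CH2:4][CH:7]=[CH:3]1`. As drawn, from left to right, this step is a [1,5]-sigmatropic hydrogen shift. What does C1 carry? A chlorophenyl group, with its chlorine in the ortho position of that benzene ring. Among the reacting atoms, C1 alone bears a group other than hydrogen. The reactant is a cyclohexadiene: a ring of six carbons with the double bonds C1-C3 and C7-C4, joined through the single bond C3-C7, and the chlorophenyl group stands on an end of that diene. What lies next to C1? On one side C3, which bears one hydrogen; on the other C8, a methylene carbon that holds H8 and a second hydrogen. C7 and C4 each bear one hydrogen. The ring's one unlabelled carbon is a methylene that links C4 to C8, and none of its bonds is on the list of changes. Where does H8 have to go? Follow the chain C8, C1, C3, C7, C4: five carbons, with H8 on one end and C4 at the other. The H8-C8 bond breaks and the H8-C4 bond forms. In the same step C8-C1 rises to a double bond and C3-C7 rises to a double bond, and C1-C3 drops to a single bond and C7-C4 drops to a single bond. Does the ring change size? No: no carbon-carbon bond forms or breaks. What is new in the product, `Clc1ccccc1[C:1]1=[CH:8]C[CH2:4][CH:7]=[CH:3]1`? C4 is a methylene carbon holding the former H8, C8 bears one hydrogen, and the new diene has the double bonds C8-C1 and C3-C7, with the chlorophenyl group on its inner carbon C1. Gas phase, electronic energies, barriers from the reactant at its lowest located minimum; the geometries come from B3LYP-D3(BJ)/def2-SVP. This step's barrier is 44.7 kcal/mol at B3LYP-D3(BJ)/def2-SVP and 45.8 kcal/mol at ωB97M-V/def2-TZVP: it moves by +1.1 kcal/mol. That move has a median of +3.3 kcal/mol in its class (502 steps computed alike) and runs from +0.8 kcal/mol to +4.5 kcal/mol in eight of ten: this step lies inside that span. What to allow for on a next step of this class computed alike: 2.5 kcal/mol around the barrier at B3LYP-D3(BJ)/def2-SVP with the class's median added, as in eight of ten or more of these steps. This step's own sum, 48.0 kcal/mol, misses its barrier at ωB97M-V/def2-TZVP by 2.2 kcal/mol: within the allowance.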